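I start with the two drawn molecules, `COC/[CH:8]=[CH:3]/[CH:1]=[CH2:4]` and `O=C[C:9](Br)=[CH2:7]`. In the first, four carbons run in a row: C4, C1, C3, C8. C4 is a bare methylene end. C8 carries a methoxymethyl group. C1 and C3 each carry only hydrogen. In the second molecule, C7 is a methylene end. C9 carries a bromine atom and a formyl group. Good. That is what sits on the reacting atoms.

Now the product, `COC[C@H:8]1[CH:3]=[CH:1][CH2:4][CH2:7][C@@:9]1(Br)C=O`. I trace the new ring: C8, C3, C1, C4, C7, C9, back to C8. Six carbons. Two bonds form. C4-C7 forms, joining the two methylene ends. C8-C9 forms, joining the two substituted carbons. Then the bookkeeping inside. C4-C1 drops to a single bond. C3-C8 drops to a single bond. C7-C9 drops to a single bond. C1-C3 rises to a double bond. Everything is used up. C8 and C9 become stereocentres and they are neighbours in the ring.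

The whole change, written once: `COC/[CH:8]=[CH:3]/[CH:1]=[CH2:4].O=C[C:9](Br)=[CH2:7]>>COC[C@H:8]1[CH:3]=[CH:1][CH2:4][CH2:7][C@@:9]1(Br)C=O`. The located saddle point has the reacting atoms in a ring of six, endo, with the four-carbon chain s-cis.

How high is this saddle point? And does that question have one answer? I need a convention before I quote anything. I fix it now: barriers are counted from the separated molecules; unless something else is named they are given in electronic energy, in the gas phase, at ωB97M-V/def2-TZVP//B3LYP-D3(BJ)/def2-SVP.

With that settled, the calculation finds a 13.6 kcal/mol barrier in electronic energy above the separated molecules at ωB97M-V/def2-TZVP//B3LYP-D3(BJ)/def2-SVP in the gas phase.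

That is one number for one saddle point. What do other levels say on the same geometries? Set side by side, on the geometries optimised at B3LYP-D3(BJ)/def2-SVP, the saddle point's and those of the minima on both sides, the barrier in electronic energy above the separated molecules in the gas phase comes to 4.4 kcal/mol at B3LYP-D3(BJ)/def2-SVP, 3.9 kcal/mol at B3LYP-D3(BJ)/6-31G(d), 9.3 kcal/mol at B3LYP-D3(BJ)/def2-TZVP, 12.9 kcal/mol at ωB97X-D/def2-TZVP and 13.6 kcal/mol at ωB97M-V/def2-TZVP.

Next I take the geometry's own level as the reference and step away from it. I begin with this step: going from B3LYP-D3(BJ)/def2-SVP to B3LYP-D3(BJ)/6-31G(d)//B3LYP-D3(BJ)/def2-SVP, in electronic energy in the gas phase, moves the barrier, counted from the separated molecules, by 0.6 kcal/mol, which counts as about the same. I go on to the next one: going from B3LYP-D3(BJ)/def2-SVP to B3LYP-D3(BJ)/def2-TZVP//B3LYP-D3(BJ)/def2-SVP, in electronic energy in the gas phase, raises the barrier, counted from the separated molecules, by 4.9 kcal/mol. One such step remains: going from B3LYP-D3(BJ)/def2-SVP to ωB97X-D/def2-TZVP//B3LYP-D3(BJ)/def2-SVP, in electronic energy in the gas phase, raises the barrier, counted from the separated molecules, by 8.4 kcal/mol.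

The surroundings are left. What does a continuum around the molecules do to the barrier? I go through four cases, one at a time. As the calculation has it, going from the gas phase to a conductor-like polarizable continuum model of toluene at B3LYP-D3(BJ)/def2-SVP, in electronic energy, moves the barrier, counted from the separated molecules, by 0.6 kcal/mol, which counts as about the same. Next case: going from the gas phase to the SMD (solvation model based on density) continuum model of toluene at B3LYP-D3(BJ)/def2-SVP, in electronic energy, moves the barrier, counted from the separated molecules, by 0.8 kcal/mol, which counts as about the same. I move on: going from the gas phase to a conductor-like polarizable continuum model of acetonitrile at B3LYP-D3(BJ)/def2-SVP, in electronic energy, raises the barrier, counted from the separated molecules, by 1.3 kcal/mol. And to close, going from the gas phase to the SMD (solvation model based on density) continuum model of acetonitrile at B3LYP-D3(BJ)/def2-SVP, in electronic energy, raises the barrier, counted from the separated molecules, by 1.2 kcal/mol.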